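Two bonds are at stake in `C[BH-:5](C)[N+:9](c1ccc(Br)cc1)=[CH2:1]>>C[B:5](C)[N:9](c1ccc(Br)cc1)[CH3:1]`: H5-C1 has to form and B5-H5 has to break. Read the left side with me. B5 carries two methyl groups and H5, N9 carries the bromophenyl ring, and C1 is a methylene end, doubly bonded to N9. B5 bears a formal negative charge and N9 a formal positive one. On the right side both charges are gone, C1 is a methyl group, and C1-N9 drops to a single bond. So H5 travels from B5 to C1, across N9.

The step drawn here, read from left to right, is a hydride shift from boron to carbon in the Lewis adduct of a borane and an imine. The step starts from the Lewis adduct of the borane and the imine, and the B-N bond stays; the saddle point and the path are computed here for that adduct alone, in the gas phase.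

Now the questions for today. How high is the climb to the saddle point? Is that one number, or several? And where do you start counting? Here is our convention: unless something else is named, an energy here is an electronic energy at ωB97M-V/def2-TZVP on geometries from B3LYP-D3(BJ)/def2-SVP in the gas phase and a barrier is counted from the reactant at its lowest located minimum.

So, how high? The calculation finds a 25.1 kcal/mol barrier at ωB97M-V/def2-TZVP//B3LYP-D3(BJ)/def2-SVP in the gas phase, in electronic energy, above the reactant at its lowest located minimum. Keep the same saddle point and walk through the kinds of energy. Take zero-point energy on board, and the step has a 23.5 kcal/mol barrier at ωB97M-V/def2-TZVP//B3LYP-D3(BJ)/def2-SVP in the gas phase, in electronic energy with zero-point energy, above the reactant at its lowest located minimum. Next in line stands a 23.6 kcal/mol barrier at ωB97M-V/def2-TZVP//B3LYP-D3(BJ)/def2-SVP in the gas phase, in enthalpy, above the reactant at its lowest located minimum. Then you meet a 23.1 kcal/mol barrier at ωB97M-V/def2-TZVP//B3LYP-D3(BJ)/def2-SVP in the gas phase, in free energy (harmonic, 1 atm), above the reactant at its lowest located minimum.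

What about the soft vibrations? The treatment of low modes after Grimme gives each vibration an entropy between that of a harmonic oscillator and that of a free rotor, the softer the vibration the closer to the rotor, while zero-point energy and enthalpy stay harmonic. With that treatment the step has a 23.2 kcal/mol barrier at ωB97M-V/def2-TZVP//B3LYP-D3(BJ)/def2-SVP in the gas phase, in free energy (low modes after Grimme, 1 atm), above the reactant at its lowest located minimum.

And the standard state? Change it, and you read a 23.1 kcal/mol barrier at ωB97M-V/def2-TZVP//B3LYP-D3(BJ)/def2-SVP in the gas phase, in free energy (harmonic, 1 M), above the reactant at its lowest located minimum, or, with the soft vibrations treated as just described, a 23.2 kcal/mol barrier at ωB97M-V/def2-TZVP//B3LYP-D3(BJ)/def2-SVP in the gas phase, in free energy (low modes after Grimme, 1 M), above the reactant at its lowest located minimum.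

Now the starting point. Every count so far began at the zero of our convention. The path has a starting point of its own, the minimum at its reactant end. The step then has a 24.1 kcal/mol barrier at ωB97M-V/def2-TZVP//B3LYP-D3(BJ)/def2-SVP in the gas phase, in electronic energy, above the minimum at the reactant end of the path.

Where does the step lead?

The step has a -39.2 kcal/mol reaction energy at B3LYP-D3(BJ)/def2-SVP in the gas phase, in electronic energy, between the minima at the two ends of the path.

It also has a -39.4 kcal/mol reaction energy at ωB97M-V/def2-TZVP//B3LYP-D3(BJ)/def2-SVP in the gas phase, in electronic energy, between the minima at the two ends of the path.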